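`C[CH:12]1[NH:10][O:6][CH2:13][CH:14]1C` is the starting structure of the first reaction, and `C/[C:8](=[N:7]/[CH:3](C)O)[OH:4]` is the starting structure of the second reaction. Each is one neutral molecule built from carbon, nitrogen, oxygen and hydrogen. The two share no atom and no label.

The molecule of the first reaction is a saturated ring of five atoms, an isoxazolidine. Going round it, C12 is bonded to N10, N10 to O6, O6 to C13, C13 to C14, and C14 back to C12. C12 carries a methyl group and one hydrogen, and C14 likewise. C13 is a methylene carbon, and N10 carries one hydrogen. Every bond in the drawing is single.

The molecule of the second reaction is an open chain with N7 between two carbons. On one side N7 is doubly bonded to C8, which carries a methyl group and the hydroxyl oxygen O4 with its hydrogen H4. On the other side N7 is singly bonded to C3. C3 has four different partners: N7, a methyl group, a hydroxyl group that bears no labels, and the hydrogen H3.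

The whole first reaction is drawn as `C[CH:12]1[NH:10][O:6][CH2:13][CH:14]1C>>C/[CH:12]=[NH+:10]\[O-:6].C[CH:14]=[CH2:13]`. The ring is cut at two places: C12-C14 breaks and C13-O6 breaks. No bond forms. What the ring atoms keep is regrouped: C12-N10 rises to a double bond, and C14-C13 rises to a double bond. N10 and O6 remain joined, N10 now with a positive formal charge and O6 with a negative one. Two fragments result. One is `C/[CH:12]=[NH+:10]\[O-:6]`, a nitrone that keeps the methyl group on C12 and the hydrogen on N10. The other is `C[CH:14]=[CH2:13]`, propene, in which C13 is the methylene end. All eleven hydrogens stay on the atoms that carried them at the start.

The whole second reaction is drawn as `C/[C:8](=[N:7]/[CH:3](C)O)[OH:4]>>C[C:8](/[N:7]=[C:3](/C)O)=[O:4].[H][H]`. Two bonds to hydrogen are given up: C3-H3 breaks and O4-H4 breaks. The two freed hydrogens join, H4-H3 forms, and dihydrogen `[H][H]` leaves. In the chain that remains the double bond moves over: C8-N7 drops to a single bond, C3-N7 rises to a double bond, and C8-O4 rises to a double bond. The product `C[C:8](/[N:7]=[C:3](/C)O)=[O:4]` has a carbonyl group at C8 where the hydroxyl group stood. C3 keeps its methyl group and its unlabelled hydroxyl group.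

Read side by side, the drawings have several things in common. Each reaction starts from one molecule and gives two. In each, two bonds break, and the atoms whose bonds change can be traced round a closed loop. In the first reaction the loop is C12, N10, O6, C13 and C14, a ring of five atoms that is the drawn ring itself. In the second reaction it is H4, H3, C3, N7, C8 and O4, a ring of six atoms that the drawing of the open chain does not show as a ring.

They part in much else. The first reaction opens a ring and forms no bond; the second reaction keeps its chain whole and forms one. The first reaction ends with formal charges on nitrogen and oxygen; the second reaction ends with neutral atoms throughout. The fragment that leaves is a three-carbon alkene in one case and dihydrogen in the other. On the part played by hydrogen, in the second reaction a hydrogen is among the atoms whose bonds form or break, in the first reaction none is; both start from one molecule and end as more than one.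

The level is ωB97M-V/def2-TZVP on geometries from B3LYP-D3(BJ)/def2-SVP in the gas phase throughout; each barrier is counted from the minimum at the reactant end of the path. A frequency calculation at B3LYP-D3(BJ)/def2-SVP gives the zero-point and thermal terms; the temperature is 298.15 K.

The barrier of the first reaction, kind by kind, in kcal/mol: 51.7 (electronic energy), 48.7 (with zero-point energy), 49.1 (enthalpy), 48.5 (free energy, harmonic, 1 atm), 48.4 (free energy, low modes after Grimme, 1 M). The second reaction's barrier in kcal/mol: electronic energy 50.4; with zero-point energy 45.5; enthalpy 45.2; free energy (harmonic, 1 atm) 45.8; free energy (low modes after Grimme, 1 M) 45.7.

Moving the standard state from 1 atm to 1 M leaves both free-energy barriers as they are: in each reaction one species goes in and one saddle point comes out. Apart from the standard state, the last step moves the first reaction's barrier by -0.1 and the second's by -0.1 kcal/mol: the low modes' treatment after Grimme.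

For the ring opening and the loss of dihydrogen set side by side, in electronic energy the first reaction's barrier is the higher by 1.3 kcal/mol, in free energy (low modes after Grimme, 1 M) by 2.7 kcal/mol: the gap has grown by 1.4 kcal/mol.

Where the five ring atoms C12, N10, O6, C13 and C14 carry all the change, the first reaction's zero-point step, -3.0 kcal/mol, lies between the first and the last tenth of the 206 reactions from one molecule with no hydrogen among the atoms whose bonds form or break, whose changing bonds close a ring of five: median -2.5, first and last tenth -4.4 and -0.4 kcal/mol. With H4 and H3 in the loop of six, -4.9 kcal/mol is the second reaction's zero-point step; the 1,084 reactions from one molecule with a hydrogen among the atoms whose bonds form or break, whose changing bonds close a ring of six, have a median of -3.9, with the first tenth at -5.4 and the last at -2.1 kcal/mol: it lies between the two tenths.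

For the chain and the ring alike, zero-point energy shifts the second reaction's barrier by -4.9 and the first reaction's by -3.0 kcal/mol; 1.9 kcal/mol lies between the two steps, and the lower one is the second reaction's. The drawings show eleven bonds to hydrogen in the ring and nine in the chain, and the first reaction has eleven modes above 2,500 cm-1 in the reactant and eleven at the saddle point; the second has nine and seven; in both the first count equals the number of bonds to hydrogen atoms. In the second reaction C3-H3 breaks and O4-H4 breaks, and of the two zero-point steps the modes above 2,500 cm-1 give +0.7 in the first reaction and -9.3 kcal/mol in the second, 10.0 kcal/mol apart, the lower in the second reaction; all other modes together give -3.7 in the first and +4.4 kcal/mol in the second. As in 78 of 100 pairs of this kind, the reaction with a hydrogen among the atoms whose bonds form or break has the lower zero-point step. The modes above 2,500 cm-1 are the stretches of the bonds to hydrogen; in the second reaction the two bonds to hydrogen that break have no such stretch at the saddle point, and these stretches' zero-point energy comes off the barrier.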